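Where between reactant and product does the transition state of this step lie?

The step as drawn is `C[N@@+:1](c1ccccc1Cl)([CH2:8][C:3]#[CH:2])[O-:5]>>C[N:1](c1ccccc1Cl)[O:5][CH:2]=[C:3]=[CH2:8]`.

As drawn, from left to right, this step is a [2,3] shift of propargylamine N-oxides to O-allenyl hydroxylamines.

Which bonds have to change? On the left, N1 carries a formal positive charge and O5 a formal negative one. N1 also bears a methyl group, a chlorophenyl ring with its chlorine next to the point of attachment, and a three-carbon chain. That chain is joined to N1 through the methylene carbon C8, and it ends in the alkyne carbon C2. On the right, N1 and O5 are both uncharged, and the chain hangs on O5 through C2. C2-O5 forms and C8-N1 breaks. Along the chain, C3-C8 rises to a double bond, while C2-C3 is drawn triple on the left and double on the right. The methyl group and the ring stay on N1 in the drawing.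

How long are the two reacting bonds at the saddle point? The reactant has C8-N1 at 1.53 Å at the reactant end of the path, and the product has C2-O5 at 1.38 Å at the product end of the path. Between these ends, the optimised structure has C2-O5 at 2.48 Å and C8-N1 at 2.06 Å at the transition state.

Do the two bonds keep pace, or does one run ahead? For what comes next, by bond order is meant the Wiberg bond order in the IAO basis, by charge the IAO charge, at B3LYP-D3(BJ)/def2-SVP. The saddle point has C8-N1 with a bond order of 0.43 at the transition state and C2-O5 with a bond order of 0.15. C8-N1 is further along than C2-O5 at the transition state. In numbers, C8-N1 has made 52% of its change in bond order at the transition state, and C2-O5 has made 14% of its change in bond order.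

What has happened meanwhile in the carbon chain? The same structure has C3-C8 with a bond order of 1.31 and C2-C3 with a bond order of 2.62.

Where does the charge sit while the bond at nitrogen stretches? The calculation places a charge of -0.68 e on O5 at the reactant end of the path and a charge of -0.49 e on O5 at the transition state. For the methylene carbon, it has a charge of -0.17 e on C8 at the reactant end of the path and a charge of -0.26 e on C8 at the transition state.

That leaves the opening question. The two forming and breaking bonds have made 33% of their change in bond order on average, and this is an early transition state.

How high is the climb to this point? For the energies, the level is ωB97M-V/def2-TZVP//B3LYP-D3(BJ)/def2-SVP in the gas phase, the energies are given in electronic energy and a barrier is counted from the minimum at the reactant end of the path, unless something else is named. The step has a barrier that comes to 21.1 kcal/mol above the minimum at the reactant end of the path, in electronic energy at ωB97M-V/def2-TZVP//B3LYP-D3(BJ)/def2-SVP in the gas phase.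

And where does the step end? The path closes with a reaction energy of -22.4 kcal/mol between the minima at the two ends of the path, in electronic energy at ωB97M-V/def2-TZVP//B3LYP-D3(BJ)/def2-SVP in the gas phase.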